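`COC(=O)C[N-:1]/[N+:9](C)=[N:6]/C.[CH:7]#[CH:2]>>COC(=O)C[N:1]1[N:9](C)[N:6](C)[CH:7]=[CH:2]1`

`C/[N:6]=[N+:9](\C)[N-:1]C(=O)C(F)(F)F.[CH:7]#[CH:2]>>C[N:6]1[N:9](C)[N:1](C(=O)C(F)(F)F)[CH:2]=[CH:7]1`

One class holds both reactions shown: taken from left to right as drawn, either one is a 1,3-dipolar cycloaddition of an azimine to an alkyne.

In both reactions the alkyne is the same, and the azimine carries a methyl group on N6 and on N9, with N9 standing between N6 and N1 in a chain of three nitrogen atoms. The left-hand side of the (methoxycarbonyl)methyl member and that of the trifluoroacetyl member each hold two separate molecules, the open-chain azimine and the alkyne, with a formal positive charge on N9 and a formal negative charge on N1. The right-hand side of each holds one molecule, a five-membered ring of N1, N9, N6, C7 and C2 that bears no formal charges. Two bonds are new there: N6-C7 and N1-C2 close the ring. No pair of atoms bonded on the left-hand side is parted on the right-hand side. N6-N9, a double bond on the left-hand side, drops to a single bond, and C7-C2, a triple bond on the left-hand side, is a double bond in the ring. The one group that is changed sits on N1, an atom whose bonds change, on both sides of each reaction. In the (methoxycarbonyl)methyl member N1 bears a methylene carbon, and the ester group stands on that carbon, one atom removed from N1. In the trifluoroacetyl member N1 bears the carbonyl carbon directly, and the trifluoromethyl group stands on that carbonyl carbon.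

What is compared throughout is the electronic reaction energy at B3LYP-D3(BJ)/def2-SVP; lower means more negative or less positive, and a lower member is named only where the two differ by more than 1.0 kcal/mol; the structures of reactants and products were optimised once, in the gas phase, and both media use them; either member's reaction energy is a difference between the separate, relaxed molecules of the two sides: right-hand side less left-hand side.

The (methoxycarbonyl)methyl member has a reaction energy of -55.0 kcal/mol in the gas phase, the trifluoroacetyl member one of -64.6 kcal/mol: the trifluoroacetyl member is lower in reaction energy by 9.6 kcal/mol.

The reaction energies in a conductor-like polarizable continuum model of acetonitrile are -49.2 kcal/mol (the (methoxycarbonyl)methyl member) and -56.0 kcal/mol (the trifluoroacetyl member), so that the trifluoroacetyl member lies 6.8 kcal/mol lower.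

On paper, the trifluoroacetyl member's reaction forwards and the (methoxycarbonyl)methyl member's backwards add up to an exchange, whose energy is the trifluoroacetyl member's reaction energy less the (methoxycarbonyl)methyl member's.

From the gas phase to the conductor-like model of acetonitrile, +5.8 kcal/mol is the shift of the (methoxycarbonyl)methyl member's reaction energy and +8.6 kcal/mol that of the trifluoroacetyl member's; with its sign, the difference is -9.6 kcal/mol before and -6.8 kcal/mol after the change, 2.8 kcal/mol apart.

The count for this class covers 570 pairs built from 377 reactions: signs aside, the median is 6.7 kcal/mol for a reaction energy's shift and 1.4 kcal/mol for a difference's change, and 3.1 kcal/mol bounds the change in eight pairs out of ten; 447 pairs can be ranked in the gas phase, and in the conductor-like model of acetonitrile the ranking is unchanged in 399, reversed in 4 and lost, as too close, in 44; this pair is part of that count.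

Given a further pair from this class, the difference in the gas phase serves as the estimate in the conductor-like model of acetonitrile, to within 3.1 kcal/mol eight times out of ten; the lower member stays the lower in 399 of 447 pairs that can be ranked; for a single reaction energy the median shift is 6.7 kcal/mol, two times the difference's 1.4 kcal/mol or more; the accuracy of the continuum model is not what these counts test.

In this pair the difference changes by 2.8 kcal/mol, within the rule's 3.1 kcal/mol; the ranking is the same both times: the trifluoroacetyl member lies lower in the gas phase and in the conductor-like model of acetonitrile.

How often such an estimate holds was counted on some computed cases of the class; for further cases it may hold less often.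

With the geometries unchanged, a better level, ωB97M-V/def2-TZVP, gives gas-phase reaction energies of -52.3 kcal/mol for the (methoxycarbonyl)methyl member and -61.0 kcal/mol for the trifluoroacetyl member.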